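Question: how does the cycloaddition `CC(=O)[CH:5]=[N+:1]=[N-:7].CC/[CH:8]=[CH:3]/C=O>>CC[C@H:8]1[C@H:5](C(C)=O)[N:1]=[N:7][C@@H:3]1C=O` run along its computed path, where does its transition state lie, and how high is the barrier?

The bonds come first. C5-C8 forms, joining the carbon of `CC(=O)[CH:5]=[N+:1]=[N-:7]` that bears the acetyl group to the carbon of `CC/[CH:8]=[CH:3]/C=O` that bears the ethyl group. N7-C3 forms as well, joining the terminal nitrogen to the alkene carbon that carries the aldehyde group. Two bonds form and none breaks outright. C8-C3 drops to a single bond, and C5-N1 drops to a single bond. The central nitrogen N1 stays between C5 and N7 throughout, so the product `CC[C@H:8]1[C@H:5](C(C)=O)[N:1]=[N:7][C@@H:3]1C=O` holds a ring made of C5, N1, N7, C3 and C8. At the transition state the reacting atoms form a ring of five atoms.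

The drawn structures leave several things open. How do the two new bonds stand at the reactant end of the path, and how at the product end? Where between these ends does the transition state lie? How far has each new bond come there? How high is the climb?

Two conventions are needed to read what comes next. For the bonding, charges are IAO charges and bond orders are Wiberg bond orders in the IAO basis. For the energies, energies are given in electronic energy at B3LYP-D3(BJ)/def2-SVP in the gas phase, unless something else is named, and a barrier is counted from the complex of the two partners.

Start at the reactant end and look at the two gaps, carbon to carbon and nitrogen to carbon. 1% into the stretch of the path in which the bonds change, the electronic energy at B3LYP-D3(BJ)/def2-SVP in the gas phase stands at 6.8 kcal/mol above the complex of the two partners; C5-C8 is 2.59 Å long (bond order 0.08), N7-C3 is 2.72 Å long (0.03).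

The next thing to look for is the top of the profile. In the calculation, the transition state lies at 39% of the stretch of the path in which the bonds change. By the measure of bond change, judged by how far the bond changes have come, the transition state is early. What of the two new bonds at that place? The computed bond orders say that at the transition state, N7-C3 is less advanced than C5-C8.

Each new bond also has a midpoint of its own on the path. For the carbon-carbon bond, C5-C8 is half changed at 41% of the stretch of the path in which the bonds change. For the nitrogen-carbon bond, N7-C3 is half changed at 60% of that stretch. Does the path pause anywhere between the two? The profile has its own description: along the path the bonds change in one stage.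

Now the height of the climb. The path's own profile has a 16.6 kcal/mol barrier in electronic energy above the complex of the two partners at B3LYP-D3(BJ)/def2-SVP in the gas phase. On the same geometries, the second method yields an 18.3 kcal/mol barrier in electronic energy above the complex of the two partners at ωB97M-V/def2-TZVP//B3LYP-D3(BJ)/def2-SVP in the gas phase.

What remains is the product end, where the ring atoms are to be inspected once again, with attention to the same two contacts and to the energy. 97% into the stretch of the path in which the bonds change, the electronic energy at B3LYP-D3(BJ)/def2-SVP in the gas phase stands at 8.4 kcal/mol below the complex of the two partners; C5-C8 is 1.57 Å long (bond order 0.94), N7-C3 is 1.63 Å long (0.87).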